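What happens to the bonds in `C[N+:9](C)([O-:7])[C@H:2]1CC[CH2:6]1>>C[N:9](C)[OH:7].C1C[CH:6]=[CH:2]1`, and what does the calculation say about this step?

H6-O7 is the new bond on the product side, and H6-C6 and C2-N9 are gone. The step drawn here, read from left to right, is a Cope elimination. The left side holds one molecule, an amine oxide. Its N9 carries a formal positive charge, two methyl groups, O7 with a formal negative charge, and C2, a member of a four-membered carbon ring. C2 holds one hydrogen and is drawn with a stereo mark that arises only from the atom labels. C6, its neighbour in the ring, holds two hydrogens, and H6 is one of them. The right side holds two molecules. One is dimethylhydroxylamine, `C[N:9](C)[OH:7]`, in which N9 is neutral and O7 bears the former H6. The other is cyclobutene, `[CH:6]1=[CH:2]CC1`, in which C6-C2 rises to a double bond. C2 and C6 each hold one hydrogen there.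

One set of geometries, optimised at B3LYP-D3(BJ)/def2-SVP, serves both levels; all energies are electronic energies in the gas phase; each reaction energy is taken between the separate, relaxed molecules of the two sides. This step's reaction energy reads 15.5 kcal/mol at B3LYP-D3(BJ)/def2-SVP and 13.1 kcal/mol at B3LYP-D3(BJ)/def2-TZVP; the shift is -2.4 kcal/mol. In this class, with 61 steps counted, the same change of level shifts the reaction energy by -3.0 kcal/mol in the median, by -4.3 kcal/mol to -2.0 kcal/mol in eight of ten; this step is among those counted and lies inside that span. With a further step of this class in hand, the class's rule gives that step's reaction energy at B3LYP-D3(BJ)/def2-TZVP as the one at B3LYP-D3(BJ)/def2-SVP less 3.0 kcal/mol, give or take 1.3 kcal/mol, as far as that span reaches from the median; what the margin covers is the shift's spread among the counted steps, not the error of either level. On this step: 15.5 kcal/mol less 3.0 kcal/mol gives 12.5 kcal/mol; the calculation at B3LYP-D3(BJ)/def2-TZVP has 13.1 kcal/mol; the difference, 0.6 kcal/mol, is inside the margin.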